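The drawing holds all there is to go on: `O=C(c1c(=O)c(O)cn(CC2(CCCC2)c2c3[n:1]cccc3n(c2)C)c1)O.[Br:9][CH2:7]c1ccc(cc1)F>>c1cc(ccc1[CH2:7][n+:1]1c2c(C3(CCCC3)Cn3cc(O)c(c(c3)C(=O)O)=O)cn(C)c2ccc1)F.[Br-:9]`. On the left, N1 is the bare ring nitrogen of the six-membered ring in a fused pair of rings. It carries no substituent, and its two ring neighbours are a carbon bearing hydrogen and a fusion carbon. Next to that fusion carbon sits the ring carbon that bears the cyclopentane, whose quaternary carbon also holds a methylene arm bonded to the ring with the carboxylic acid group. In the fluorobenzyl bromide, C7 is a methylene carbon between Br9 and a ring with fluorine para to it. In the product, N1 is bonded to C7 and has a formal positive charge, and Br9 is bromide. So N1-C7 forms and C7-Br9 breaks. In kind, the step is a substitution of halide by the ring nitrogen of a pyridine-type heteroarene.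

How high is the saddle point between these two sides? Which kind of energy does that height refer to, and above what is it counted? For what comes next, the scale is gas-phase electronic energy, from the separated molecules, where nothing else is named. The source of both geometries and energies is a neural network potential, OrbMol v2. For these two partners the computation gives a barrier of 22.3 kcal/mol, in electronic energy, above the isolated molecules. The path was followed from one initial conformer.

What becomes of that height in free energy? Treating low modes after Grimme means giving each vibration an entropy between that of a harmonic oscillator and that of a free rotor, closer to the rotor the softer the vibration, while zero-point energy and enthalpy stay harmonic. The same saddle point then has a barrier of 38.3 kcal/mol, in free energy (low modes after Grimme, 1 atm and 298 K), above the isolated molecules. Free energy instead of electronic energy lifts the barrier counted from the isolated molecules by 16.0 kcal/mol.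

There remains the matter of the baseline. Do the two partners count as separate molecules, or as the pair that they form? The second choice brings a barrier of 30.5 kcal/mol, in electronic energy, above the two partners' complex. Counting from the complex of both partners instead of the separated molecules adds 8.2 kcal/mol to the electronic barrier. In free energy the same choice brings a barrier of 32.5 kcal/mol, in free energy, above the complex of the two partners. The potential stands in for ωB97M-V/def2-TZVPD.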